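Let me read the structures. The azide `CS(=O)(=O)[N:6]=[N+:5]=[N-:7]` carries a methanesulfonyl group on N6. Its central atom, N5, bears the formal positive charge, and its far end, N7, bears the formal negative charge. The alkyne `[CH:3]#[C:2]Cc1ccc(Br)cc1` has a terminal carbon, C3, with its hydrogen. The other alkyne carbon, C2, carries a methylene group, and that group links to a bromophenyl ring.

Now the whole reaction: `CS(=O)(=O)[N:6]=[N+:5]=[N-:7].Brc1ccc(C[C:2]#[CH:3])cc1>>CS(=O)(=O)[n:6]1[n:5][n:7][c:2](Cc2ccc(Br)cc2)[cH:3]1`. I go through it atom by atom. Two bonds form: N6-C3 and N7-C2. N6 ends up on the carbon with the hydrogen, and N7 ends up on the carbon with the methylene group. The product has a five-membered ring of N6, N5, N7, C2 and C3, and the methanesulfonyl group stays on N6.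

As drawn, from left to right, this step is a 1,3-dipolar cycloaddition of an azide to an alkyne.

I have two things to settle. How high is the barrier at the level where the saddle point was found? And what do the other levels give for the barrier and the reaction energy?

I fix the ground now. The saddle point and the minima on both sides were optimised at B3LYP-D3(BJ)/def2-SVP, and every other level I take up is a single point on those structures. The level is B3LYP-D3(BJ)/def2-SVP in the gas phase and the energies are given in electronic energy, unless something else is named; a barrier is counted from the separated molecules.

I start at the level of the geometry. The calculation finds a barrier of 14.4 kcal/mol in electronic energy above the separated molecules at B3LYP-D3(BJ)/def2-SVP in the gas phase. Across the step I write down a -68.9 kcal/mol reaction energy in electronic energy between the separate, relaxed molecules of the two sides at B3LYP-D3(BJ)/def2-SVP in the gas phase.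

Now one change at a time. I keep the basis set and swap the functional. Here I get a barrier of 14.7 kcal/mol in electronic energy above the separated molecules at PBE0-D3(BJ)/def2-SVP//B3LYP-D3(BJ)/def2-SVP in the gas phase. Beside it I note a -78.0 kcal/mol reaction energy in electronic energy between the separate, relaxed molecules of the two sides at PBE0-D3(BJ)/def2-SVP//B3LYP-D3(BJ)/def2-SVP in the gas phase. In electronic energy in the gas phase, the change from B3LYP-D3(BJ)/def2-SVP to PBE0-D3(BJ)/def2-SVP//B3LYP-D3(BJ)/def2-SVP moves the barrier, counted from the separated molecules, by 0.3 kcal/mol, which counts as about the same.

Next I keep that functional and change the basis set. I now have a barrier of 17.5 kcal/mol in electronic energy above the separated molecules at PBE0-D3(BJ)/def2-TZVP//B3LYP-D3(BJ)/def2-SVP in the gas phase. Next to it goes a -70.2 kcal/mol reaction energy in electronic energy between the separate, relaxed molecules of the two sides at PBE0-D3(BJ)/def2-TZVP//B3LYP-D3(BJ)/def2-SVP in the gas phase. In electronic energy in the gas phase, the change from B3LYP-D3(BJ)/def2-SVP to PBE0-D3(BJ)/def2-TZVP//B3LYP-D3(BJ)/def2-SVP raises the barrier, counted from the separated molecules, by 3.2 kcal/mol.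

Last, I keep that basis set and take a different functional. That leaves a barrier of 22.4 kcal/mol in electronic energy above the separated molecules at ωB97X-D/def2-TZVP//B3LYP-D3(BJ)/def2-SVP in the gas phase. I pair it with a -66.1 kcal/mol reaction energy in electronic energy between the separate, relaxed molecules of the two sides at ωB97X-D/def2-TZVP//B3LYP-D3(BJ)/def2-SVP in the gas phase. In electronic energy in the gas phase, the change from B3LYP-D3(BJ)/def2-SVP to ωB97X-D/def2-TZVP//B3LYP-D3(BJ)/def2-SVP raises the barrier, counted from the separated molecules, by 8.1 kcal/mol.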